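The reactant `C=[C:6]([O:4]C)[C:7](O)=[C:2](O)O` is a chain of four carbons carrying four oxygen substituents. C6 bears the methoxy group through O4 and is also doubly bonded to a terminal methylene carbon. Its neighbour C7 carries one hydroxyl group and is doubly bonded to C2, which carries two hydroxyl groups. The product `C=[C:6]=[C:7](O)[C:2](O)(O)[O:4]C` keeps the same chain, but the methoxy group now stands on C2. In labelled form the step is `C=[C:6]([O:4]C)[C:7](O)=[C:2](O)O>>C=[C:6]=[C:7](O)[C:2](O)(O)[O:4]C`. The bond C2-O4 forms and the bond C6-O4 breaks. The bond C2-C7 drops to a single bond, and C7-C6 rises to a double bond. C6 then holds two double bonds and is the middle carbon of an allene, while C2 is bonded to three oxygen atoms. The reacting atoms C6, C7, C2 and O4 close a ring of four atoms at the transition state.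

From the structures alone, the forecaster pictured the methoxy oxygen swinging across the three-carbon backbone through this small ring. It reasoned that such a shift of an oxygen atom over an allylic unit should be electronically disfavoured, so that the climb would be costly. The forecaster judged the product to be poorer in energy than the conjugated reactant, and it expected this to push the transition state toward the product side. The forecaster argued that the hydroxyl group on C7 could steady positive character along the backbone as the oxygen departs, which should keep the cost from going further up, but this premise is probably mistaken, since such charge would gather on C2 and C6, the ends of the allylic unit, rather than on its middle carbon C7. The forecaster thought the backbone would have to give up its conjugation while the oxygen travels, so it expected C6-O4 to stretch before C2-O4 closes. The whole motion was expected to be one continuous passage with no intermediate and no plateau.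

Two conventions are needed for following the path. For the energies, what follows is electronic energy at B3LYP-D3(BJ)/def2-SVP in the gas phase wherever nothing else is named, with each barrier counted from the minimum at the reactant end of the path. For the bonding, the charges are IAO charges and the bond orders are of Wiberg's kind, in the IAO basis.

The place to look on the way from the reactant end is the top of the profile, where O4 stands between its two carbon partners: at 45% of the stretch of the path in which the bonds change the electronic energy at B3LYP-D3(BJ)/def2-SVP in the gas phase is 68.4 kcal/mol above the minimum at the reactant end of the path, with C2-O4 at 1.99 Å (bond order 0.36), C6-O4 at 1.94 Å (0.40). The calculation yields a barrier of 68.4 kcal/mol in electronic energy above the minimum at the reactant end of the path at B3LYP-D3(BJ)/def2-SVP in the gas phase. A single-point evaluation on the same geometries returns a barrier of 69.5 kcal/mol in electronic energy above the minimum at the reactant end of the path at ωB97M-V/def2-TZVP//B3LYP-D3(BJ)/def2-SVP in the gas phase. On the height of the climb, the blind forecast of 44.0 kcal/mol for the barrier in electronic energy above the minimum at the reactant end of the path at B3LYP-D3(BJ)/def2-SVP in the gas phase was 24.4 kcal/mol too low.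

Where does this saddle point lie on the path? The blind forecast that the transition state would be late does not hold: judged by how far the bond changes have come, the transition state is central. As for the two bonds to O4 at that geometry, C6-O4 is further along than C2-O4 at the transition state. Regarding the sequence along the whole path: the blind forecast that C6-O4 would change before C2-O4 along the path has the numbers leaning in its favour: they put C6-O4 ahead, though not by enough on every measure for a firm call.

What remains is the product end, where the question is how O4 stands toward C2 and toward C6 once the methoxy group has arrived. There, at 100% of the stretch of the path in which the bonds change the electronic energy at B3LYP-D3(BJ)/def2-SVP in the gas phase is 27.4 kcal/mol above the minimum at the reactant end of the path, with C2-O4 at 1.46 Å (bond order 0.88), C6-O4 at 2.48 Å (0.02). For the profile between the two ends, the blind forecast that the path would run in one stage holds: the path has a single stage.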